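I start with what is drawn in `CO[C:9](=[CH2:4])[O:1][CH2:7]/[CH:2]=[CH:5]/c1cc(F)cc(F)c1`. C9 carries a methoxy group, a double bond to the methylene C4, and the oxygen O1. O1 is tied to the methylene C7. C7 sits next to C2, and C2 is doubly bonded to C5. C5 bears the difluorophenyl ring.

Now the product, `CO[C:9]([CH2:4][C@H:5](c1cc(F)cc(F)c1)[CH:2]=[CH2:7])=[O:1]`. C4-C5 forms. O1-C7 breaks. C9-O1 rises to a double bond, and C7-C2 rises to a double bond. C4-C9 drops to a single bond, and C2-C5 drops to a single bond. I count the reacting atoms: six, in a ring at the transition state, chair in shape.

What would one expect without any number? The forecaster reasoned that trading the double bond at C4-C9 for a carbonyl at C9-O1 should drive the step toward the product. It reasoned that a new carbon-carbon single bond in place of a carbon-oxygen single bond should help as well. It thought that the aryl conjugation lost at C5 would trim the energy released. For the climb, the forecaster pictured the chair as a comfortable arrangement with partial bonding at both ends. The forecaster argued that the methoxy group on C9 should make the shift easier. It reasoned that the fluorinated ring on C5 might assist a polarised transition state.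

Now I need energies, and I fix the convention: the level is ωB97M-V/def2-TZVP//B3LYP-D3(BJ)/def2-SVP in the gas phase and the energies are given in electronic energy, unless something else is named; a barrier is counted from the reactant at its lowest located minimum. For this saddle point I get a barrier in electronic energy above the reactant at its lowest located minimum at ωB97M-V/def2-TZVP//B3LYP-D3(BJ)/def2-SVP in the gas phase that comes to 25.0 kcal/mol. The blind forecast of 25.0 kcal/mol for the barrier in electronic energy above the reactant at its lowest located minimum at ωB97M-V/def2-TZVP//B3LYP-D3(BJ)/def2-SVP in the gas phase was exactly right, which counts as a hit. The product side comes next, with a -32.1 kcal/mol reaction energy in electronic energy between the separate, relaxed molecules of the two sides at ωB97M-V/def2-TZVP//B3LYP-D3(BJ)/def2-SVP in the gas phase. On that energy, the blind forecast of -18.0 kcal/mol for the reaction energy in electronic energy between the separate, relaxed molecules of the two sides at ωB97M-V/def2-TZVP//B3LYP-D3(BJ)/def2-SVP in the gas phase was 14.1 kcal/mol too high.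

From where do I count? There is a second starting point, and it yields a barrier in electronic energy above the minimum at the reactant end of the path at ωB97M-V/def2-TZVP//B3LYP-D3(BJ)/def2-SVP in the gas phase that comes to 21.5 kcal/mol.

Next I change the level and leave the geometries alone: keeping the structures of the saddle point and of the minima on both sides as B3LYP-D3(BJ)/def2-SVP gave them, the barrier in electronic energy above the reactant at its lowest located minimum in the gas phase is 19.8 kcal/mol at B3LYP-D3(BJ)/def2-SVP, 17.7 kcal/mol at B3LYP-D3(BJ)/6-31G(d), 25.3 kcal/mol at M06-2X/6-311+G(d,p) and 25.0 kcal/mol at ωB97M-V/def2-TZVP. Against the geometry's own level, going from B3LYP-D3(BJ)/def2-SVP to B3LYP-D3(BJ)/6-31G(d)//B3LYP-D3(BJ)/def2-SVP, in electronic energy in the gas phase, lowers the barrier, counted from the reactant at its lowest located minimum, by 2.1 kcal/mol. With the other functional, going from B3LYP-D3(BJ)/def2-SVP to M06-2X/6-311+G(d,p)//B3LYP-D3(BJ)/def2-SVP, in electronic energy in the gas phase, raises the barrier, counted from the reactant at its lowest located minimum, by 5.4 kcal/mol.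

The medium is what remains. For toluene, going from the gas phase to the SMD (solvation model based on density) continuum model of toluene at B3LYP-D3(BJ)/def2-SVP, in electronic energy, moves the barrier, counted from the reactant at its lowest located minimum, by 0.2 kcal/mol, which counts as about the same. For acetonitrile, going from the gas phase to the SMD (solvation model based on density) continuum model of acetonitrile at B3LYP-D3(BJ)/def2-SVP, in electronic energy, moves the barrier, counted from the reactant at its lowest located minimum, by 0.1 kcal/mol, which counts as about the same.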